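`c1(ccccc1)[C@H](Sc1n[c:3]([Cl:1])cc(n1)Cc1ccccc1)C.[n-:5]1cccn1`

What barrier and what lengths of C3-N5 and C3-Cl1 at the saddle belong to the step `c1(ccccc1)[C@H](Sc1n[c:3]([Cl:1])cc(n1)Cc1ccccc1)C.[n-:5]1cccn1>>n1[n:5](ccc1)-[c:3]1nc(S[C@H](C)c2ccccc2)nc(Cc2ccccc2)c1.[Cl-:1]`? The forecaster reasoned that C3 would be strongly activated by its place next to one ring nitrogen and across the ring from the other. Both nitrogens should be able to take up the negative charge of the attack. The forecaster judged the thioether and the benzyl group to be weak donors that would reduce the electrophilicity of the ring only slightly. In the gas phase the anion would be bare, and the strongly downhill reaction should favour a low intrinsic barrier. The forecaster argued that the anion would begin well stabilised by contacts with acidic carbon-hydrogen groups of the benzyl group and the ring. Reaching the transition state would cost some of these contacts. The forecaster judged pyrazolide to be a delocalised and fairly soft nitrogen anion that should be no exceptionally strong nucleophile. The forecaster concluded that these opposing points would fix the height of the barrier. The forecaster reasoned that the strongly downhill step and chloride as a good leaving group should leave C3-N5 clearly longer than its final length and C3-Cl1 stretched.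

The change drawn is an attack by an anion at an aromatic carbon that carries a halogen. The source of both energies and geometries is OrbMol v2 (a neural network potential). Throughout, the scale is gas-phase electronic energy, from the complex of both partners. GFN2-xTB gave charges and Wiberg bond orders.

Between the two sides of the step the calculation places a reaction energy of -45.8 kcal/mol from the first minimum to the last, with the products still together as one complex. The height of the transition state comes out as a barrier of 4.4 kcal/mol. The blind forecast of 10.0 kcal/mol for the barrier proved 5.6 kcal/mol too high. The start is one located arrangement of the partners, in one conformer, which need not be the lowest.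

Now the bond to the pyrazolide nitrogen N5. The product has C3-N5 at 1.41 Å at the end of the path, and the computed saddle point shows C3-N5 of length 2.07 Å at the saddle. The guess of 1.90 Å for C3-N5 turned out 0.17 Å too short. In the same structure the calculation assigns a C3-N5 bond order of 0.34.

The bond to chlorine comes next. The reactant shows C3-Cl1 of length 1.73 Å at the reactant end. The computed saddle point has a C3-Cl1 bond order of 0.93 in the transition state, with C3-Cl1 of length 1.76 Å at the transition state. The forecast of 2.10 Å for C3-Cl1 ended up 0.34 Å too long. The potential aims to copy ωB97M-V with def2-TZVPD. To match DFT on steps of this kind, the energy of the saddle point was lowered by three tenths of a kcal/mol.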